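The question is how the step `O=c1o[cH:8][cH:2][cH:1][cH:9]1.C/[CH:4]=[CH:3]/C>>C[C@@H:4]1[C@H:9]2C(=O)O[C@H:8]([CH:2]=[CH:1]2)[C@H:3]1C` runs, from the structures as drawn to its barrier. In `O=c1[cH:9][cH:1][cH:2][cH:8]o1`, C8 carries the ring oxygen and C9 stands next to the carbonyl carbon of the ring. C2 and C1 link these two atoms on the other side. In `C/[CH:4]=[CH:3]/C`, C3 and C4 each carry a methyl group. The species `O=c1[cH:9][cH:1][cH:2][cH:8]o1` is a six-membered ring. C8-C3 and C9-C4 are the two bonds that form. C1-C2 rises to a double bond and C4-C3, C8-C2 and C1-C9 drop to single bonds.

As drawn, from left to right, this step is a Diels-Alder reaction of a 2-pyrone with an alkene.

From these structures the forecaster reasoned that both new bonds would form in a single transition state with no intermediate. The path should then run in one stage. It reasoned that the ester carbonyl would make C8 the more electrophilic end of the ring. It expected C8-C3 to change before C9-C4. The forecaster argued that the ring would have to give up its delocalization. It thought the methyl-bearing carbons would have to pyramidalize. It expected a barrier distinctly higher than for an activated pair. It judged that the reaction would be only modestly exothermic once the ring's stabilization was paid for. The transition state should then be central, midway along the path.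

In the calculation, energies are given in electronic energy at B3LYP-D3(BJ)/def2-SVP in the gas phase and a barrier is counted from the complex of the two partners, unless something else is named. Here the bond orders are of Wiberg's kind, in the IAO basis.

The pairs to follow along the path are C9 with C4 and C8 with C3. 26% of the way along the stretch of the path in which the bonds change, the electronic energy at B3LYP-D3(BJ)/def2-SVP in the gas phase lies 19.9 kcal/mol above the complex of the two partners; C9-C4 measures 2.48 Å (bond order 0.14), C8-C3 measures 2.37 Å (0.18).

Where does the transition state lie? The transition state lies at 46% of the stretch of the path in which the bonds change. The blind forecast that the transition state would be central does not hold: judged by how far the bond changes have come at the transition state, 39% on average (under 40% early, over 60% late), the transition state is early; the per cent of the stretch says where it lies on the way, which is another measure.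

The climb to that point comes out as a barrier of 26.8 kcal/mol above the complex of the two partners, in electronic energy at ωB97M-V/def2-TZVP//B3LYP-D3(BJ)/def2-SVP in the gas phase. On the path's profile, the calculation shows a barrier of 24.4 kcal/mol above the complex of the two partners, in electronic energy at B3LYP-D3(BJ)/def2-SVP in the gas phase. The blind forecast of 26.0 kcal/mol for the barrier in electronic energy above the complex of the two partners at B3LYP-D3(BJ)/def2-SVP in the gas phase lies 1.6 kcal/mol over the calculated value and counts as a hit.

At what point of the stretch does each forming bond reach its midway mark? C8-C3 reaches half of its change at 51% of the stretch of the path in which the bonds change, and C9-C4 reaches half of its change at 56% of that stretch. On the sequence of these two bonds, the blind forecast that C8-C3 would change before C9-C4 along the path has the numbers leaning its way: they put C8-C3 ahead, though not by enough on every measure for a firm call. The forecast that the path would run in one stage holds: the path has a single stage.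

The same pairs, C9 with C4 and C8 with C3, are the ones to look at next. 50% of the way along the stretch of the path in which the bonds change, the electronic energy at B3LYP-D3(BJ)/def2-SVP in the gas phase lies 24.1 kcal/mol above the complex of the two partners; C9-C4 measures 2.25 Å (bond order 0.40), C8-C3 measures 2.09 Å (0.48).

The point at 50% of that stretch is not the path's end: its energy stands 42.7 kcal/mol above the minimum at the product end of the path. The calculation gives a -18.6 kcal/mol reaction energy between the minima at the two ends of the path, in electronic energy at B3LYP-D3(BJ)/def2-SVP in the gas phase.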